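The bonds to make and break, named by their atom labels, can all be read from this drawing: `CC(C)C/[CH:4]=[CH:9]/[C:7](C)=[N+:1]=[N-:3]>>CC(C)C[C@H:4]1[CH:9]=[C:7](C)[N:1]=[N:3]1`. As drawn, from left to right, this step is a 1,5-electrocyclisation of a vinyldiazo compound to a 3H-pyrazole. The reactant is an open-chain molecule: an alkene, drawn trans, with a diazo group on one of its carbons. That diazo group holds the only formal charges on the left side, plus on N1 and minus on N3. An isobutyl group and one hydrogen sit on C4, one hydrogen sits on C9, and a methyl group sits on C7, the carbon of the diazo group. C4-N3 is the one new bond, and it joins the outer alkene carbon to the end nitrogen of the diazo group. No atom leaves or arrives, and no bond is broken outright; the remaining change is a reshuffling of the double bonds. C4-C9 drops to a single bond. C9-C7 rises to a double bond. C7-N1 drops to a single bond. The product is a neutral isomer of the reactant, with both formal charges gone. Its ring has five members, three carbons and two nitrogens. C4 becomes a saturated ring carbon and a stereocentre, and the product is drawn as one enantiomer. Everything here is at B3LYP-D3(BJ)/def2-SVP in the gas phase, the geometries and harmonic frequencies too; both reaction energies are taken between the reactant and the product, each at its lowest located minimum, the reactant side's energy being taken off the product side's; throughout this class one molecule becomes another; free energies are for ideal gases at 298.15 K, each species at 1 atm; the entropy term of a correction is minus that temperature times the change of entropy, so a loss of entropy gives it a plus sign. This step's reaction energy is -7.2 kcal/mol in electronic energy and -5.1 kcal/mol in free energy: a correction of +2.1 kcal/mol. +1.5 kcal/mol is the entropy term by itself: with the count of molecules unchanged, translation carries over and rotation nearly so; the rest of the correction, +0.6 kcal/mol, is zero-point energy and thermal enthalpy. Leaving the class aside and counting all 17,607 computed steps in which one molecule becomes another, none larger than 26 non-hydrogen atoms, the median correction is +0.1 kcal/mol, four in five from -1.6 kcal/mol to +3.1 kcal/mol; where no class is known, the rule by the count of molecules adds nothing to the electronic reaction energy; keep a margin of 3.0 kcal/mol. In this class by itself 99 steps are counted: a median correction of +1.8 kcal/mol, with four in five from +1.0 kcal/mol to +2.4 kcal/mol; this step's own correction lies inside that range. On a further step of the class the estimate of the reaction energy in free energy is its electronic reaction energy plus 1.8 kcal/mol, with a margin of 0.8 kcal/mol (how far that range reaches from its median: at least four in five of the counted steps stay within that margin); the margins told here describe the correction's spread, not the reaction energy's accuracy. On this step the rule by the count of molecules adds nothing: -7.2 kcal/mol against -5.1 kcal/mol computed, 2.1 kcal/mol apart, inside the count's margin of 3.0 kcal/mol. By the class's rule the estimate is -7.2 kcal/mol plus 1.8 kcal/mol, or -5.4 kcal/mol: a gap of 0.3 kcal/mol to the computed -5.1 kcal/mol, inside that rule's margin of 0.8 kcal/mol; the nearer estimate is the class's. With the geometries unchanged, a better level, ωB97M-V/def2-TZVP, gives this step an electronic reaction energy of -15.7 kcal/mol.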